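Question: for the step `C[CH2:9][C:4]Cl>>C/[CH:9]=[CH:4]\Cl`, which bonds change between the named atoms, and how high is its barrier?

H9-C4 forms. H9-C9 breaks. C9-C4 rises to a double bond. As drawn, from left to right, this step is a 1,2-shift of hydrogen in a singlet carbene.

The reactant, `C[CH2:9][C:4]Cl`, is a chain of three carbons with chlorine at one end. C4 is the carbene carbon. As drawn, it has two bonds, one to C9 and one to chlorine, and it bears no hydrogen. C9 is a methylene carbon: it bears the methyl group, the hydrogen H9, a second hydrogen, and C4. The molecule is neutral, with no formal charge on any atom, and it holds no ring. The chlorine stands directly on the carbene carbon, and the methyl group stands on the neighbouring carbon.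

H9 moves between two carbons that are directly bonded in the reactant, from C9 to C4. The second hydrogen on C9 and the methyl group keep their bonds to C9 through the step. The carbon-chlorine bond also stays in place, with the chlorine on C4 on both sides of the reaction.

The product, `C/[CH:9]=[CH:4]\Cl`, is an isomer of the reactant, a chloroalkene. C4 now bears chlorine and the former H9, and C9 bears the methyl group and one hydrogen. As drawn, the methyl group and the chlorine stand cis across the new double bond.

Both barriers are electronic energies in the gas phase, counted from the reactant at its lowest located minimum, on geometries from B3LYP-D3(BJ)/def2-SVP. +0.2 kcal/mol: by so much this step's barrier moves from B3LYP/def2-SVP, 8.3 kcal/mol, to B3LYP-D3(BJ)/def2-SVP, 8.5 kcal/mol. The class's own record, 117 steps computed alike: a median move of +0.3 kcal/mol, eight of ten from 0.0 kcal/mol to +1.3 kcal/mol: this step lies inside that span. A small median move, +0.3 kcal/mol: what counts on a next step of this class computed alike is the allowance, 1.0 kcal/mol around the barrier at B3LYP/def2-SVP with the median added: it held in eight of ten or more of these steps. For this step the sum is 8.6 kcal/mol and the barrier at B3LYP-D3(BJ)/def2-SVP 8.5 kcal/mol: 0.1 kcal/mol apart, within the allowance; with nothing added the two barriers lie 0.2 kcal/mol apart; this step is one of the 117 steps counted.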